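`COC[C:3](=[CH2:6])[CH2:2][O:7][C:4](SC)=[S:1]>>COC[C:3]([CH2:6][S:1][C:4](SC)=[O:7])=[CH2:2]`

`CS[C:4]([O:7][CH2:2][C:3](C1CC1)=[CH2:6])=[S:1]>>CS[C:4](=[O:7])[S:1][CH2:6][C:3](C1CC1)=[CH2:2]`

Taken from left to right as drawn, the one reaction is a [3,3] rearrangement of an O-allylic thiono compound to the S-allylic thiolo compound, drawn as one step and so is the other.

One change separates the two structures: the group on C3. The methoxymethyl member carries a methoxymethyl group there, the cyclopropyl member a cyclopropyl group, attached through one of its three ring carbons.

Left-hand side of each reaction: O7 sits on C2, C4 is the thiono carbon with its double bond to S1, and C6 is the terminal methylene, double-bonded to C3. Right-hand side: S1 sits on C6, C4 is the thiolo carbon with its double bond to O7, and C2 is now the terminal methylene, double-bonded to C3.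

Bond by bond, the same for both members: S1-C6 is the new bond and O7-C2 is lost. C4-O7 rises to a double bond and S1-C4 drops to a single bond. C2-C3 rises to a double bond and C3-C6 drops to a single bond.

Placement of the changed group, on both sides of both reactions: it stands directly on C3, an atom whose bonds change, and C2 and C6 are its neighbours' neighbours, one atom along from its point of attachment.

Neither the kind of energy nor the medium changes: each number is an electronic reaction energy in the gas phase; either member's reaction energy is a difference between the reactant and the product, each at its lowest located minimum: right-hand side less left-hand side; which member has the lower, that is the more negative, reaction energy is said only for differences above 1.0 kcal/mol; structures are not part of the comparison: reactants and products are those optimised at B3LYP-D3(BJ)/def2-SVP for both levels.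

The methoxymethyl member has a reaction energy of -12.9 kcal/mol at B3LYP-D3(BJ)/def2-SVP, the cyclopropyl member one of -14.2 kcal/mol; the difference comes to 1.3 kcal/mol, and the lower value belongs to the cyclopropyl member.

At ωB97M-V/def2-TZVP the reaction energy of the methoxymethyl member is -15.0 kcal/mol and that of the cyclopropyl member -15.0 kcal/mol: to the tenth the two values agree, too close to call.

The difference, the cyclopropyl member's reaction energy less the methoxymethyl member's, is itself a reaction energy: that of a formal exchange, the cyclopropyl member's reaction run forwards and the methoxymethyl member's run backwards.

The methoxymethyl member's reaction energy shifts by -2.1 kcal/mol between B3LYP-D3(BJ)/def2-SVP and ωB97M-V/def2-TZVP; the cyclopropyl member's shifts by -0.8 kcal/mol; the difference between the two changes by 1.3 kcal/mol, from -1.3 kcal/mol to 0.0 kcal/mol.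

For this class the count runs over 143 pairs, which draw on 121 reactions: a reaction energy shifts by 1.5 kcal/mol in the median, a difference by 0.4 kcal/mol (sizes only); eight in ten differences change by 0.7 kcal/mol at most; a lower member can be named at B3LYP-D3(BJ)/def2-SVP in 64 pairs: at ωB97M-V/def2-TZVP the same member is lower in 50, the other in none, and the call is too close in 14; this pair was itself counted.

Given a further pair from this class, take the difference at ωB97M-V/def2-TZVP to be its value at B3LYP-D3(BJ)/def2-SVP: within 0.7 kcal/mol of that value eight times out of ten; the ranking is kept in 50 of 64 ranked pairs; for a single reaction energy the median shift is 1.5 kcal/mol, two times the difference's 0.4 kcal/mol or more; the counts compare one setting with the other and give no verdict on either level.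

Carried over unchanged, this pair's difference would be off by 1.3 kcal/mol, outside the 0.7 kcal/mol allowed; at B3LYP-D3(BJ)/def2-SVP the lower reaction energy belongs to the cyclopropyl member; at ωB97M-V/def2-TZVP the call is too close.

How often such an estimate holds was counted on some computed cases of the class; for further cases it may hold less often.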